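In this case the first thing to fix is what was available before any calculation. The forecaster was given the drawn structures, the bonds that change, the level, the medium and what was asked; it saw no number of the calculation. It could see atoms and connections, and it had no energy, length, bond order or charge.

The step as drawn is `CC(=O)OC[C:5]1=[CH:2][CH:9]=[CH:3][C:4](C)(C)[S:8]1>>CC(=O)OC[C:5](/[CH:2]=[CH:9]\[CH:3]=[C:4](C)C)=[S:8]`. As drawn, from left to right, this step is a six-electron ring opening of a 2H-thiopyran, in which the bond from sulfur to the saturated ring carbon breaks, to an open-chain thiocarbonyl compound with a cis middle double bond. The ring of the reactant holds six atoms: S8, C5, C2, C9, C3 and C4. C4 carries two methyl groups, and C5 carries the methylene that bears the ester group. S8-C4 is the bond that breaks. In the drawing of the ring, the double bonds are C2-C5 and C3-C9. In the open chain S8-C5 rises to a double bond, C9-C2 rises to a double bond and C4-C3 rises to a double bond, while C2-C5 drops to a single bond and C3-C9 drops to a single bond.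

From these structures the forecaster reasoned toward three things: the barrier, the length of the breaking bond at the transition state and the position of that state along the path. The forecaster reasoned that closure of the open chain was the more natural direction, because a thiocarbonyl group was a weak double bond and the cyclic thioether comparatively stable. The opening should then be uphill in energy. Its transition state should resemble the open product, and that would make it late. The forecaster argued that a carbon-sulfur single bond was long and sulfur soft. It reasoned that the bond could therefore stretch far before the electronic reorganization was complete. A late transition state should then show the two atoms widely separated. The forecaster judged the barrier from openings of six-membered heterocycles toward a less stable open form. It reasoned that the two methyl groups on the saturated carbon would help the bond to break and keep the barrier from going higher.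

The calculation locates the transition state with a single imaginary frequency of 273i cm-1. Geometry comes next. Along the bond that breaks, the optimised structures have S8-C4 measuring 1.86 Å at the reactant end of the path and S8-C4 measuring 2.63 Å at the transition state. The forecast of 2.40 Å for S8-C4 is 0.23 Å shorter than the calculated value.

From here on the bond orders are of Wiberg's kind, in the IAO basis and the charges are IAO charges, at B3LYP-D3(BJ)/def2-SVP. How far have the bonds come at the transition state? For the breaking bond the calculation has an S8-C4 bond order of 0.29 at the transition state. S8-C4 stands at 73% of its change in bond order. The same structure shows an S8-C5 bond order of 1.48, a C4-C3 bond order of 1.44 and a C9-C2 bond order of 1.42. Two further ring bonds come to a C3-C9 bond order of 1.39 and a C2-C5 bond order of 1.37. On the position along the path, the blind forecast that the transition state would be late holds: the transition state is late. Along the path the bonds change in one stage.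

The two atoms of the breaking bond can also be followed by their charges. At sulfur the calculation has S8 with a charge of 0.13 e at the reactant end of the path and S8 with a charge of -0.11 e at the transition state. At the carbon the structures carry C4 with a charge of 0.00 e at the reactant end of the path and C4 with a charge of 0.14 e at the transition state.

One question remains: how high is the climb? Energies are given in electronic energy at ωB97M-V/def2-TZVP//B3LYP-D3(BJ)/def2-SVP in the gas phase and a barrier is counted from the minimum at the reactant end of the path, unless something else is named. For the step as a whole the calculation gives a reaction energy that comes to 21.6 kcal/mol between the minima at the two ends of the path, in electronic energy at ωB97M-V/def2-TZVP//B3LYP-D3(BJ)/def2-SVP in the gas phase. The path to the transition state has a barrier that comes to 31.5 kcal/mol above the minimum at the reactant end of the path, in electronic energy at ωB97M-V/def2-TZVP//B3LYP-D3(BJ)/def2-SVP in the gas phase. The blind forecast of 27.0 kcal/mol for the barrier in electronic energy above the minimum at the reactant end of the path at ωB97M-V/def2-TZVP//B3LYP-D3(BJ)/def2-SVP in the gas phase lies 4.5 kcal/mol under the calculated value.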